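Notes to self on `F/[CH:3]=[CH:2]/COC/[CH:8]=[CH:5]/[CH:4]=[CH2:9]>>F[C@@H:3]1[CH2:9][CH:4]=[CH:5][C@@H:8]2COC[C@H:2]21`. Start with what sits where in `F/[CH:3]=[CH:2]/COC/[CH:8]=[CH:5]/[CH:4]=[CH2:9]`. C3 carries the fluorine and is double-bonded to C2. C2 is attached to a methylene group, then the ether oxygen, then a second methylene group that hangs on C8. C8, C5, C4 and C9 make up the butadiene unit, and C9 is its free methylene end. Two bonds form: C9-C3 closes the six-membered carbocycle, and C8-C2 closes the five-membered ether ring next to it. In the drawing C9-C4, C5-C8 and C3-C2 each drop to a single bond, and C4-C5 rises to a double bond. The product is `F[C@@H]1CC=C[C@@H]2COC[C@@H]12`. The saddle point treated here is the trans one.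

Before any number, the reasoning from structures alone. The forecaster reasoned that fluorine would perturb the alkene only mildly and that the ether oxygen would be insulated from the diene. It expected the climb to look like that of an unactivated diene and alkene. The tether should help by keeping the ends close, but the forecaster thought that folding it into the small ring would cost something. The trans arrangement was expected to add a further penalty. For the reaction energy, the forecaster argued that trading two pi bonds for two sigma bonds should release a lot, and that the fused rings and the lost diene conjugation would take some of that back.

Convention for everything below: barriers are counted from the reactant at its lowest located minimum; unless something else is named they are given in electronic energy, in the gas phase, at ωB97M-V/def2-TZVP//B3LYP-D3(BJ)/def2-SVP. For this saddle point the calculation gives a barrier in electronic energy above the reactant at its lowest located minimum at ωB97M-V/def2-TZVP//B3LYP-D3(BJ)/def2-SVP in the gas phase that comes to 31.4 kcal/mol. On the height of the climb: the blind forecast of 28.0 kcal/mol for the barrier in electronic energy above the reactant at its lowest located minimum at ωB97M-V/def2-TZVP//B3LYP-D3(BJ)/def2-SVP in the gas phase was 3.4 kcal/mol too low. The blind forecast of -36.0 kcal/mol for the reaction energy in electronic energy between the separate, relaxed molecules of the two sides at ωB97M-V/def2-TZVP//B3LYP-D3(BJ)/def2-SVP in the gas phase was 2.2 kcal/mol too high.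

Now the same geometries at other levels: the barrier in electronic energy above the reactant at its lowest located minimum in the gas phase, always with the saddle point and the minima on both sides as optimised at B3LYP-D3(BJ)/def2-SVP, comes to 27.0 kcal/mol at B3LYP-D3(BJ)/def2-SVP, 27.6 kcal/mol at B3LYP-D3(BJ)/6-31G(d), 24.7 kcal/mol at PBE0-D3(BJ)/def2-SVP, 30.5 kcal/mol at ωB97X-D/def2-SVP and 31.4 kcal/mol at ωB97M-V/def2-TZVP. Shifts against the geometry's own level come next. Set against B3LYP-D3(BJ)/def2-SVP, B3LYP-D3(BJ)/6-31G(d)//B3LYP-D3(BJ)/def2-SVP moves the barrier, counted from the reactant at its lowest located minimum, by 0.6 kcal/mol, which counts as about the same, both in electronic energy in the gas phase. Set against B3LYP-D3(BJ)/def2-SVP, PBE0-D3(BJ)/def2-SVP//B3LYP-D3(BJ)/def2-SVP lowers the barrier, counted from the reactant at its lowest located minimum, by 2.3 kcal/mol, both in electronic energy in the gas phase. Set against B3LYP-D3(BJ)/def2-SVP, ωB97X-D/def2-SVP//B3LYP-D3(BJ)/def2-SVP raises the barrier, counted from the reactant at its lowest located minimum, by 3.5 kcal/mol, both in electronic energy in the gas phase.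

The notes close with the surroundings of the molecule. Going from the gas phase to a conductor-like polarizable continuum model of acetonitrile at B3LYP-D3(BJ)/def2-SVP, in electronic energy, moves the barrier, counted from the reactant at its lowest located minimum, by 0.7 kcal/mol, which counts as about the same. Going from the gas phase to the SMD (solvation model based on density) continuum model of acetonitrile at B3LYP-D3(BJ)/def2-SVP, in electronic energy, lowers the barrier, counted from the reactant at its lowest located minimum, by 1.3 kcal/mol. Going from the gas phase to a conductor-like polarizable continuum model of toluene at B3LYP-D3(BJ)/def2-SVP, in electronic energy, moves the barrier, counted from the reactant at its lowest located minimum, by 0.3 kcal/mol, which counts as about the same. Going from the gas phase to the SMD (solvation model based on density) continuum model of toluene at B3LYP-D3(BJ)/def2-SVP, in electronic energy, moves the barrier, counted from the reactant at its lowest located minimum, by 0.6 kcal/mol, which counts as about the same.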